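On seeing the structures, the forecaster thought of a three-atom unit adding across an alkene to close a ring. What is there to read before any number is asked for? The reaction is `CC(=O)[C:1]#[N+:5][O-:7].COC(OC)[CH:2]=[CH2:6]>>COC(OC)[C@@H:2]1[C:1](C(C)=O)=[N:5][O:7][CH2:6]1`, and partner A is `CC(=O)[C:1]#[N+:5][O-:7]`, which bears C1, N5 and O7, and partner B is `[CH2:6]=[CH:2]C(OC)OC`, which bears C2 and C6. As drawn, C1-C2 forms and O7-C6 forms. The product is a ring of five atoms in which the carbon bearing the two methoxy groups hangs on C2 and the acetyl group stays on C1.

The forecaster reasoned that the acetyl group would pull down the empty orbital of the three-atom partner, so that donation from the filled alkene orbital should be the main interaction. It reasoned that the carbon end of that partner should carry the bigger share of the empty orbital, and, mistakenly, that the oxygen end should be the weaker nucleophile (in a nitrile oxide such as this, the oxygen is the more nucleophilic end). From this it expected the carbon-carbon contact to be the shorter of the two at the saddle point. For the barrier, the forecaster assumed that the acetyl group should make the climb easier than for an unactivated case. It also thought that the orientation of the two partners and the size of the acetal group should add a little to the climb. The forecaster judged that the ring closure would release heat, that both new bonds would still be long and that the alkene carbons would be only slightly bent out of shape. It therefore expected a transition state close to the reactant side.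

What has to be known now? To begin with, how the bonds change at all: along the path the bonds change in one stage, and the reacting atoms form a ring of five atoms at the saddle point. Next, how close the carbon atoms have come. The optimised structure has a C1-C2 distance of 2.24 Å at the transition state, against a C1-C2 distance of 1.51 Å at the product end of the path. On this carbon-carbon contact, the blind forecast of 2.15 Å for C1-C2 at the transition state is 0.09 Å shorter than the calculated value and counts as a hit. And the oxygen end? There the saddle point shows an O7-C6 distance of 2.44 Å, and the finished bond has an O7-C6 distance of 1.46 Å at the product end of the path. The blind forecast of 2.40 Å for O7-C6 at the transition state is 0.04 Å shorter than the calculated value and counts as a hit.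

Distances alone do not tell how much bonding there is, and a scale is needed for that: charges are IAO charges and bond orders are Wiberg bond orders in the IAO basis, at B3LYP-D3(BJ)/def2-SVP. On that scale, the bond order of C1-C2 at the transition state, 0.26, is larger than that of O7-C6, 0.18. The bonds inside the two partners can be asked the same thing. The alkene shows a bond order of 1.69 for C2-C6 at the transition state, and the three-atom unit shows a bond order of 2.04 for C1-N5 and a bond order of 1.47 for N5-O7. How far along is all this? In the calculation, on average the two forming bonds stand at 23% of their change in bond order. As to where the saddle point lies on the path, the blind forecast that the transition state would be early holds: this is an early transition state.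

Which orbital pair lies closer in energy? For the frontier orbitals, the gap from the HOMO of partner B to the LUMO of partner A at B3LYP-D3(BJ)/def2-SVP, 5.0 eV, is smaller than the gap from the HOMO of partner A to the LUMO of partner B at B3LYP-D3(BJ)/def2-SVP, 7.7 eV.

Now the energies, which need a convention before any of them is quoted: what follows is enthalpy at ωB97M-V/def2-TZVP on geometries from B3LYP-D3(BJ)/def2-SVP in the gas phase wherever nothing else is named, with each barrier counted from the complex of the two partners. What does it cost to bring each partner into shape, and what comes back? At the level of the geometries, the 16.0 kcal/mol of electronic energy to distort partner A, the 4.4 kcal/mol of electronic energy to distort partner B and the electronic interaction energy of -15.5 kcal/mol between them add up to the barrier of 4.9 kcal/mol in electronic energy above the separated molecules at B3LYP-D3(BJ)/def2-SVP in the gas phase. How much is released once the ring is closed? The path ends with a -46.1 kcal/mol reaction energy in enthalpy between the minima at the two ends of the path at ωB97M-V/def2-TZVP//B3LYP-D3(BJ)/def2-SVP in the gas phase. That leaves the height of the climb itself, for which the computed answer is a barrier of 15.3 kcal/mol in enthalpy above the complex of the two partners at ωB97M-V/def2-TZVP//B3LYP-D3(BJ)/def2-SVP in the gas phase. Set beside that value, the blind forecast of 13.0 kcal/mol for the barrier in enthalpy above the complex of the two partners at ωB97M-V/def2-TZVP//B3LYP-D3(BJ)/def2-SVP in the gas phase lies 2.3 kcal/mol under the calculated value.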